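`C[C:1]1=[CH:3][CH2:8][O:6][S@@:7](=O)[CH2:2]1`

A methyl group on C1 and a sulfinyl oxygen on S7 are the groups that stand on the reacting atoms in `C[C:1]1=[CH:3][CH2:8][O:6][S@@:7](=O)[CH2:2]1>>C[C:1]([CH:3]=[CH2:8])=[CH2:2].O=[S:7]=[O:6]`. The step drawn here, read from left to right, is a retro-hetero-Diels-Alder loss of sulfur dioxide from a sultine to a diene. The reactant `C[C:1]1=[CH:3][CH2:8][O:6][S@@:7](=O)[CH2:2]1` is a ring of six atoms, read round as C1, C3, C8, O6, S7 and C2. C1 and C3 share the one carbon-carbon double bond of this ring; C1 carries the methyl group and C3 a single hydrogen. C8 is a methylene carbon bound to the ring oxygen O6, and C2 is a methylene carbon bound to the sulfur S7. S7 has three bonded neighbours, namely O6, C2 and the sulfinyl oxygen outside the ring, and it is drawn as a stereocentre of defined configuration. Two ring bonds break in this step, C2-S7 and C8-O6. C1-C3 drops to a single bond, while C2-C1 and C3-C8 each rise to a double bond. O6-S7 also rises to a double bond. At the saddle point the reacting atoms C1, C2, S7, O6, C8 and C3 form a ring of six atoms, and its shape is exo. C2 and C8 emerge as the two methylene ends of the open diene `[CH2:8]=[CH:3][C:1](=[CH2:2])C`, with the methyl group on C1. S7, a stereocentre no longer, bears its two oxygens in `O=S=O`. Counted from the reactant at its lowest located minimum: electronic energies, gas phase, geometries from B3LYP-D3(BJ)/def2-SVP throughout. This step's barrier is 27.1 kcal/mol at M06-2X/def2-TZVP and 26.3 kcal/mol at ωB97M-V/def2-TZVP: it moves by -0.8 kcal/mol. Over 82 steps of the class, computed alike, that change has a median of -0.1 kcal/mol; its middle eight tenths run from -0.9 kcal/mol to +0.4 kcal/mol: this step lies inside that span. The class's median move, -0.1 kcal/mol, is small: what counts on a next step of this class computed alike is the allowance: the barrier at M06-2X/def2-TZVP with the median added came within 0.8 kcal/mol of the barrier at ωB97M-V/def2-TZVP in eight of ten or more of these steps. For this step too the sum came within the allowance: 27.0 kcal/mol, 0.7 kcal/mol from its barrier at ωB97M-V/def2-TZVP; taken as it is, the barrier at M06-2X/def2-TZVP misses that at ωB97M-V/def2-TZVP by 0.8 kcal/mol; this step is itself among the 82 steps counted.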